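Question: for the addition of `CC[C:8](C)=[N+:9]=[N-:5]` to `[CH2:1]=[CH:6]C`, how high is the barrier at each of three levels of theory when the structures are kept the same?

Two bonds have to be made. C8-C1 forms between the carbon that bears the diazo group and the methylene end of the alkene, and N5-C6 forms between the terminal nitrogen and the alkene carbon that carries the methyl group. Nothing breaks outright. C1-C6 drops to a single bond, and C8-N9 drops to a single bond as well. The labelled equation is `CC[C:8](C)=[N+:9]=[N-:5].C[CH:6]=[CH2:1]>>CC[C@:8]1(C)[N:9]=[N:5][C@@H:6](C)[CH2:1]1`, and the product `CC[C@@:8]1(C)[CH2:1][C@H:6](C)[N:5]=[N:9]1` is drawn with C8, N9, N5, C6 and C1 joined in one cycle. At the saddle point the reacting atoms form a ring of five atoms.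

The saddle point and the minima on both sides were optimised at B3LYP-D3(BJ)/def2-SVP in the gas phase, and each further level is a single point on those structures. What is open, then, is this: what does the climb from the two free molecules cost, and what does each of the other levels make of it?

A convention comes before any energy: energies are given in electronic energy at B3LYP-D3(BJ)/def2-SVP in the gas phase, unless something else is named, and a barrier is counted from the separated molecules.

Taking the geometry's own level, then the two others in turn, keeping the structures of the saddle point and of the minima on both sides as B3LYP-D3(BJ)/def2-SVP gave them, the barrier in electronic energy above the separated molecules in the gas phase is 9.4 kcal/mol at B3LYP-D3(BJ)/def2-SVP, 10.5 kcal/mol at PBE0-D3(BJ)/def2-TZVP and 14.5 kcal/mol at ωB97X-D/def2-TZVP.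

How much energy does the ring closure set free? At the geometry's own level the calculation finds a reaction energy of -37.6 kcal/mol in electronic energy between the separate, relaxed molecules of the two sides at B3LYP-D3(BJ)/def2-SVP in the gas phase. The next single point yields a reaction energy of -43.4 kcal/mol in electronic energy between the separate, relaxed molecules of the two sides at PBE0-D3(BJ)/def2-TZVP//B3LYP-D3(BJ)/def2-SVP in the gas phase. The remaining single point comes out with a reaction energy of -41.8 kcal/mol in electronic energy between the separate, relaxed molecules of the two sides at ωB97X-D/def2-TZVP//B3LYP-D3(BJ)/def2-SVP in the gas phase.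

What remains is the distance of each barrier from that of the geometry's own level, in the same order of levels. Set against B3LYP-D3(BJ)/def2-SVP, PBE0-D3(BJ)/def2-TZVP//B3LYP-D3(BJ)/def2-SVP raises the barrier, counted from the separated molecules, by 1.1 kcal/mol, both in electronic energy in the gas phase. Set against B3LYP-D3(BJ)/def2-SVP, ωB97X-D/def2-TZVP//B3LYP-D3(BJ)/def2-SVP raises the barrier, counted from the separated molecules, by 5.0 kcal/mol, both in electronic energy in the gas phase.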